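What can be read off the drawing before any number is asked for? The reactant `C[C:3](=O)[CH:4](N)[CH2:9][OH:1]` carries a methyl group and a carbonyl oxygen on C3. Next to it stands C4, which bears the amino group. C9 is a methylene carbon, and the hydroxyl oxygen O1 sits on it. The products are `N[CH:4]=[CH2:9]` and `C[C:3](=O)[OH:1]`. To get there, C3-O1 forms, C4-C3 breaks and C9-O1 breaks, while C4-C9 rises to a double bond. The reacting atoms O1, C9, C4 and C3 make up a ring of four atoms at the transition state.

What would one say from the structures alone? The forecaster reasoned that a four-membered array in which three bonds move should cost a great deal of energy. It thought that the hydroxyl oxygen, a weak nucleophile, would have to reach the carbonyl carbon at the outset. The forecaster expected C3-O1 to change before C4-C3, and it reasoned that the amino group would help that cleavage once the new bond was there. The forecaster pictured a path over one saddle point that would run in two stages, an addition and then a fragmentation. The forecaster judged that the transition state should be central, since the ring would be assembled by then while the breaking was still to come.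

Each of these claims needs a number, and the numbers need conventions. For the energies, the level is B3LYP-D3(BJ)/def2-SVP in the gas phase and the energies are given in electronic energy, unless something else is named; a barrier is counted from the minimum at the reactant end of the path. For the bonds, bond orders are Wiberg bond orders in the IAO basis.

Where do the atoms stand at the start of the stretch, and what has been paid by then? The thing to look at is the distance from O1 to the carbonyl carbon, beside the two bonds that must go: 3% into the stretch of the path in which the bonds change, the electronic energy at B3LYP-D3(BJ)/def2-SVP in the gas phase stands at 16.0 kcal/mol above the minimum at the reactant end of the path; C3-O1 is 2.13 Å long (bond order 0.10), C4-C3 is 1.57 Å long (0.91), C9-O1 is 1.44 Å long (0.95).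

How high is the top? The path's own summit amounts to a 62.2 kcal/mol barrier in electronic energy above the minimum at the reactant end of the path at B3LYP-D3(BJ)/def2-SVP in the gas phase. A second level on the same geometry returns a 64.4 kcal/mol barrier in electronic energy above the minimum at the reactant end of the path at ωB97M-V/def2-TZVP//B3LYP-D3(BJ)/def2-SVP in the gas phase. On the height, the blind forecast of 52.0 kcal/mol for the barrier in electronic energy above the minimum at the reactant end of the path at B3LYP-D3(BJ)/def2-SVP in the gas phase lies 10.2 kcal/mol under the calculated value.

Where on the path does that summit lie? In the calculation, the transition state comes at 59% of the stretch of the path in which the bonds change. The blind forecast that the transition state would be central holds: judged by how far the bond changes have come, the transition state is central.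

What is left of the old bonds beyond the summit? The place to check is again the ring of four atoms, now with the acid fragment and the enamine fragment in view: 75% into the stretch of the path in which the bonds change, the electronic energy at B3LYP-D3(BJ)/def2-SVP in the gas phase stands at 53.3 kcal/mol above the minimum at the reactant end of the path; C3-O1 is 1.50 Å long (bond order 0.81), C4-C3 is 2.08 Å long (0.23), C9-O1 is 2.08 Å long (0.12).

Which bonds can be tied to one another in time? For the two bonds to oxygen there is an answer: along the path C3-O1 and C9-O1 change together. Concerning the sequence of the new bond and the carbon-carbon cleavage, the blind forecast that C3-O1 would change before C4-C3 along the path stays open: the calculation does not settle it.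

The remaining question is how many stages the path has. The forecast that the path would run in two stages does not hold: the path has a single stage.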